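Read off the structures, `C1CC1/[CH:8]=[CH:6]/[CH:3]=[CH2:5].FC[CH:7]=[O:4]>>FC[C@@H:7]1[CH2:5][CH:3]=[CH:6][C@@H:8](C2CC2)[O:4]1` puts a cyclopropyl ring on C8, one terminus of the diene, while the other terminus, C5, is a bare methylene end. The aldehyde carbon C7 carries a fluoromethyl group, and O4 is bonded to C7 alone. As drawn, from left to right, this step is a hetero-Diels-Alder reaction of a diene with a heterodienophile. Two bonds form, C5-C7 and C8-O4. C3-C6 rises to a double bond, and C5-C3, C6-C8 and C7-O4 each drop to a single bond. The product is a six-membered ring that holds O4. The path examined is the exo one, with a ring of six reacting atoms at the transition state.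

The forecaster reasoned that the fluoromethyl group would make the aldehyde a somewhat better partner than an unactivated one. It reasoned that the step should still cost more than an all-carbon cycloaddition of activated partners because the carbonyl would be a poor pi donor and oxygen would give a weaker new bond. The forecaster expected the step to release energy because two pi bonds would give way to two sigma bonds, one of them a strong carbon-oxygen bond. It expected less release than from an all-carbon cycloaddition because the carbonyl pi bond lost would be relatively strong.

The setting, unless another is named: electronic energy, ωB97M-V/def2-TZVP//B3LYP-D3(BJ)/def2-SVP, the gas phase, with a barrier measured from the separated molecules. For the saddle point, the calculation gives a barrier of 19.7 kcal/mol in electronic energy above the separated molecules at ωB97M-V/def2-TZVP//B3LYP-D3(BJ)/def2-SVP in the gas phase. The blind forecast of 26.0 kcal/mol for the barrier in electronic energy above the separated molecules at ωB97M-V/def2-TZVP//B3LYP-D3(BJ)/def2-SVP in the gas phase proved 6.3 kcal/mol too high.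

Zero-point energy is the vibrational energy that a molecule retains even in its lowest quantum state. With that term included, the climb comes to a barrier of 22.4 kcal/mol in electronic energy with zero-point energy above the separated molecules at ωB97M-V/def2-TZVP//B3LYP-D3(BJ)/def2-SVP in the gas phase. Enthalpy brings a barrier of 21.2 kcal/mol in enthalpy above the separated molecules at ωB97M-V/def2-TZVP//B3LYP-D3(BJ)/def2-SVP in the gas phase. Passing to free energy, the computed value is a barrier of 35.7 kcal/mol in free energy (harmonic, 1 atm) above the separated molecules at ωB97M-V/def2-TZVP//B3LYP-D3(BJ)/def2-SVP in the gas phase. The low modes, treated after Grimme, bring a barrier of 36.1 kcal/mol in free energy (low modes after Grimme, 1 atm) above the separated molecules at ωB97M-V/def2-TZVP//B3LYP-D3(BJ)/def2-SVP in the gas phase. A change of standard state leads to a barrier of 33.8 kcal/mol in free energy (harmonic, 1 M) above the separated molecules at ωB97M-V/def2-TZVP//B3LYP-D3(BJ)/def2-SVP in the gas phase. The same change with the Grimme treatment leaves a barrier of 34.2 kcal/mol in free energy (low modes after Grimme, 1 M) above the separated molecules at ωB97M-V/def2-TZVP//B3LYP-D3(BJ)/def2-SVP in the gas phase.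

As to where the step leads, the blind forecast of -22.0 kcal/mol for the reaction energy in electronic energy between the separate, relaxed molecules of the two sides at ωB97M-V/def2-TZVP//B3LYP-D3(BJ)/def2-SVP in the gas phase proved 7.4 kcal/mol too high. The separated molecules show a -29.4 kcal/mol reaction energy in electronic energy between the separate, relaxed molecules of the two sides at ωB97M-V/def2-TZVP//B3LYP-D3(BJ)/def2-SVP in the gas phase. The path itself has a -26.4 kcal/mol reaction energy in electronic energy between the minima at the two ends of the path at ωB97M-V/def2-TZVP//B3LYP-D3(BJ)/def2-SVP in the gas phase. Its geometry level has a -23.0 kcal/mol reaction energy in electronic energy between the minima at the two ends of the path at B3LYP-D3(BJ)/def2-SVP in the gas phase.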